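`COC(=O)C[NH2+:3][BH3-:1].CC(C)[CH:8]=[O:5]>>COC(=O)C[NH:3][BH2:1].CC(C)[CH2:8][OH:5]`

`C1CC1[NH2+:3][BH3-:1].CC(C)[CH:8]=[O:5]>>C1CC1[NH:3][BH2:1].CC(C)[CH2:8][OH:5]`

Taken from left to right as drawn, the one reaction is a transfer of two hydrogens from an amine borane to a carbonyl group and so is the other.

Both reactions have the same aldehyde on the left-hand side and the same alcohol on the right-hand side, and their reacting atoms bear the same labels. Beside the aldehyde stands an amine borane in which N3 carries a formal positive charge and the hydrogen H3, while B1 carries a formal negative charge and the hydrogen H1. Beside the alcohol stands a neutral boron-nitrogen product, with neither H3 nor H1 and with no formal charge on N3 or B1. Two bonds form, H3-O5 and H1-C8, and both belong to the alcohol. Two bonds break, H3-N3 and B1-H1. C8-O5 drops to a single bond.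

The one group that is changed stands on N3, an atom whose bonds change, on both sides of each reaction. In the (methoxycarbonyl)methyl member, a methylene carbon joins N3 to the ester carbon, which stands one atom removed from N3. In the cyclopropyl member, one carbon of a three-membered ring is joined to N3. On the left-hand side the group belongs to the amine borane, a separate molecule from C8 and O5; on the right-hand side it belongs to the boron-nitrogen product, a separate molecule from the alcohol.

In the solvent model no structure is relaxed again: reactants and products stand as optimised in the gas phase; the level B3LYP-D3(BJ)/def2-SVP and electronic energy are common to the four reaction energies; both reaction energies are defined alike: the difference between the separate, relaxed molecules of the two sides, with the left-hand side subtracted; a difference of 1.0 kcal/mol or less is too close to call; above that, the lower reaction energy is the more negative or less positive one.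

In the gas phase the (methoxycarbonyl)methyl member shows a reaction energy of -19.5 kcal/mol, the cyclopropyl member one of -20.8 kcal/mol, so that the cyclopropyl member lies 1.3 kcal/mol lower.

Taken in a conductor-like polarizable continuum model of toluene, the reaction energy is -14.9 kcal/mol in the (methoxycarbonyl)methyl member's case and -16.6 kcal/mol in the cyclopropyl member's; the two differ by 1.7 kcal/mol, with the cyclopropyl member the lower.

The difference, the cyclopropyl member's reaction energy less the (methoxycarbonyl)methyl member's, is what a formal exchange would cost or give: the cyclopropyl member's reaction forwards together with the (methoxycarbonyl)methyl member's backwards.

Putting the conductor-like model of toluene in place of the gas phase shifts the (methoxycarbonyl)methyl member's reaction energy by +4.6 kcal/mol and the cyclopropyl member's by +4.2 kcal/mol; with its sign, the difference is -1.3 kcal/mol before and -1.7 kcal/mol after the change, 0.4 kcal/mol apart.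

For 271 pairs from 249 reactions of the class, 0.4 kcal/mol is the median size of a difference's change, 5.8 kcal/mol that of a reaction energy's shift; in eight pairs out of ten the change is 0.7 kcal/mol or less; for the 198 pairs that can be ranked in the gas phase, the ranking in the conductor-like model of toluene is the same in 190, reversed in none and too close to call in 8; this pair is part of that count.

Given a further pair from this class, take the difference as it stands in the gas phase and use that value in the conductor-like model of toluene: eight pairs out of ten stay within 0.7 kcal/mol; of the 198 ranked pairs the ranking survives in 190; one reaction energy alone shifts by 5.8 kcal/mol in the median, at least double the 0.4 kcal/mol of a difference; whether the continuum model is right in itself, these counts do not say.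

This pair's own difference changes by 0.4 kcal/mol between the two settings, within the rule's 0.7 kcal/mol; and the cyclopropyl member keeps the lower reaction energy from the gas phase to the conductor-like model of toluene.

How often such an estimate holds was counted on some computed cases of the class; for further cases it may hold less often.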